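I start with what the forecaster had in hand. It could see the structures, the bonds that change, the level and the medium. It could see no number of the calculation. So I look at the same drawing.

The step as drawn: `CC(C)O[C:3](=[CH2:1])[CH2:2][S:8][C:9]#[N:6]>>CC(C)O[C:3]([CH2:1][N:6]=[C:9]=[S:8])=[CH2:2]`.

As drawn, from left to right, this step is a [3,3]-sigmatropic rearrangement of an allylic cyanate or thiocyanate to an isocyanate or isothiocyanate.

I read the left side. C2 carries S8, and S8 is bonded to C9. C9 ends in N6 through a triple bond. C3 holds the isopropoxy oxygen and a double bond to C1, a methylene end. Now the right side. N6 sits on C1, C9 stands between N6 and S8, and S8 is bonded to C9 alone. C2 is now the methylene end of a double bond to C3.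

So I can name the changes. N6-C1 forms. S8-C2 breaks. C2-C3 rises to a double bond. C3-C1 drops to a single bond. C9-S8 rises to a double bond. N6-C9 goes from triple to double. The reacting atoms C1, C3, C2, S8, C9 and N6 form a ring of six atoms at the transition state.

Now the forecaster's line of thought. The forecaster reasoned that the migrating group would be a soft, polarizable leaving group. The forecaster mistakenly pictured positive, allyl-cation character on C3 at the transition state: an allyl cation carries its charge on the end carbons, here C1 and C2, and not on the middle one. On that mistaken premise, the forecaster thought a lone pair on the oxygen would stabilise that character. The forecaster reasoned that this help should lower the barrier. The forecaster argued that the entropy of the ordered ring had to be counted as well. The forecaster inferred a figure for the barrier from these points. The forecaster thought the transition state would be loose. The forecaster expected S8-C2 to be stretched beyond its normal length. The forecaster expected N6-C1 to be the shorter distance because nitrogen would be the more compact atom. The forecaster concluded that the transition state would be central.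

Now the calculation. I take the height of the climb next.

The setting, unless another is named: free energy (low modes after Grimme, 1 M), ωB97M-V/def2-TZVP//B3LYP-D3(BJ)/def2-SVP, the gas phase, with a barrier measured from the reactant at its lowest located minimum.

The barrier in free energy (low modes after Grimme, 1 M) above the reactant at its lowest located minimum in the gas phase, always with the saddle point and the minima on both sides as optimised at B3LYP-D3(BJ)/def2-SVP, comes to 22.1 kcal/mol at B3LYP-D3(BJ)/def2-SVP, 29.0 kcal/mol at M06-2X/6-311+G(d,p), 29.7 kcal/mol at M06-2X/def2-TZVP, 30.4 kcal/mol at ωB97X-D/def2-TZVP and 30.7 kcal/mol at ωB97M-V/def2-TZVP.

The blind forecast of 24.0 kcal/mol for the barrier in free energy (low modes after Grimme, 1 M) above the reactant at its lowest located minimum at ωB97M-V/def2-TZVP//B3LYP-D3(BJ)/def2-SVP in the gas phase turned out 6.7 kcal/mol too low.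

I commit to that height and check the medium. Going from the gas phase to the SMD (solvation model based on density) continuum model of acetonitrile at B3LYP-D3(BJ)/def2-SVP, in electronic energy, moves the barrier, counted from the reactant at its lowest located minimum, by 0.7 kcal/mol: the two values count as about the same. Going from the gas phase to the SMD (solvation model based on density) continuum model of toluene at B3LYP-D3(BJ)/def2-SVP, in electronic energy, moves the barrier, counted from the reactant at its lowest located minimum, by 0.9 kcal/mol: the two values count as about the same.

What about the far side of the climb? The step closes with a -3.9 kcal/mol reaction energy at ωB97M-V/def2-TZVP//B3LYP-D3(BJ)/def2-SVP in the gas phase, in free energy (low modes after Grimme, 1 M), between the reactant and the product, each at its lowest located minimum.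

On to the geometry, with the breaking bond. The path opens with S8-C2 measuring 1.86 Å at the reactant end of the path. The stretch carries it to S8-C2 measuring 2.64 Å at the transition state.

The forecast of 2.45 Å for S8-C2 turned out 0.19 Å too short.

Now the forming bond. The optimised saddle point has N6-C1 measuring 2.09 Å.

The forecast of 2.25 Å for N6-C1 turned out 0.16 Å too long.

The path closes with N6-C1 measuring 1.43 Å at the product end of the path.

Does the path stop anywhere on the way? The path runs in one stage.

Next I want the look of the transition state. The bond orders are of Wiberg's kind, in the IAO basis and the charges are IAO charges, at B3LYP-D3(BJ)/def2-SVP.

I begin with the two bonds drawn as forming and breaking. The saddle point shows a bond order of 0.35 for N6-C1 at the transition state and a bond order of 0.30 for S8-C2. I go on to the sulfur, carbon and nitrogen chain, where the calculation has a bond order of 1.56 for C9-S8 and a bond order of 2.35 for N6-C9. The three-carbon unit carries a bond order of 1.46 for C2-C3 and a bond order of 1.34 for C3-C1.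

Charges come next, each atom at both places. On sulfur I set 0.24 e on S8 at the reactant end of the path beside 0.01 e on S8 at the transition state. On nitrogen I set -0.23 e on N6 at the reactant end of the path beside -0.31 e on N6 at the transition state. On the carbon that gains the nitrogen I set -0.38 e on C1 at the reactant end of the path beside -0.20 e on C1 at the transition state. On the carbon that gives up the sulfur I set -0.31 e on C2 at the reactant end of the path beside -0.26 e on C2 at the transition state.

How far has each bond come?

N6-C1 has made 35% of its change in bond order.

S8-C2 has made 69% of its change in bond order.

At the transition state, S8-C2 is further along than N6-C1.

Along the path S8-C2 changes before N6-C1.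

The calculation adds a synchronicity of 0.67 at the transition state.

On average the two forming and breaking bonds stand at 52% of their change in bond order at the transition state.

The blind forecast that the transition state would be central holds: the transition state is central.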